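`Br[C:8]#[N+:1][O-:4].c1coc([CH:3]=[O:2])n1`

Both reactions share one aldehyde, `[O:2]=[CH:3]c1ncco1`, and one pattern of bond making. A chain of three atoms, C8, N1 and O4, adds across the carbonyl group, whose carbon is C3 and whose oxygen is O2. C8-O2 forms, O4-C3 forms, and a five-membered ring closes. The carbon-oxygen double bond between C3 and O2 drops to a single bond, and the triple bond between C8 and N1 drops to a double bond. For the bromo member the reaction as drawn is `Br[C:8]#[N+:1][O-:4].c1coc([CH:3]=[O:2])n1>>Br[C:8]1=[N:1][O:4][C@H:3](c2ncco2)[O:2]1`.

The one change is the group on C8. The bromo member starts from `[O-][N+]#CBr` and the hydrogen member from `C#[N+][O-]`. The varied group stands directly on a reacting atom, one that acquires a new bond to O2. What does this exchange do to the barrier? How far has each new bond come at the transition state, and do the charges on the reacting atoms shift with the group? Where does the step end in each case?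

For the energies, the level is ωB97M-V/def2-TZVP//B3LYP-D3(BJ)/def2-SVP in the gas phase and the energies are given in electronic energy, unless something else is named; a barrier is counted from the separated molecules. Across the pair, from the hydrogen member to the bromo member the barrier in electronic energy above the separated molecules at ωB97M-V/def2-TZVP//B3LYP-D3(BJ)/def2-SVP in the gas phase goes down by 4.1 kcal/mol, from 15.2 kcal/mol to 11.1 kcal/mol.

Now the transition states. In both members the reacting atoms form a ring of five atoms. The bond that touches the varied group is C8-O2, and the next to ask about is O4-C3, the new bond between the two remaining ring partners. For the measures of progress, by bond order is meant the Wiberg bond order in the IAO basis, by charge the IAO charge, at B3LYP-D3(BJ)/def2-SVP. Looking at these two bonds, C8-O2 and O4-C3 are about equally far along at the transition state of the bromo member. Set beside each other, the two members are about the same in the share of its change in bond order that C8-O2 has made, the share of its change in bond order that O4-C3 has made, the charge on C8, the charge on O4, the charge on O2 and the charge on C3, all at the transition state. As for the place of the saddle point on the path, the transition state is early in both members.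

The step ends at `BrC1=NO[C@H](c2ncco2)O1` for bromo and at `C1=NO[C@H](c2ncco2)O1` for hydrogen, each with the new five-membered ring. For these two outcomes, the reaction energy in electronic energy between the separate, relaxed molecules of the two sides at ωB97M-V/def2-TZVP//B3LYP-D3(BJ)/def2-SVP in the gas phase for the hydrogen member, -37.1 kcal/mol, is higher than that for the bromo member, -42.4 kcal/mol.

One further comparison remains, on the barrier alone. The barrier in electronic energy above the separated molecules at B3LYP-D3(BJ)/def2-SVP in the gas phase for the bromo member, 8.7 kcal/mol, is lower than that for the hydrogen member, 12.4 kcal/mol.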